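`[Rh+2:5]<-1<-2<-3<-4([O:1]C(=[O:4])C)(<-[n:6]5cncc(-c6cc(cc(F)c6)F)c5-c5oc(c[cH:3]5)[N+]([O-])=O)<-[cH-]5[cH]4[cH]3[cH]1[cH]25`

Both sides of this step keep the pyrimidine ring with N6 on rhodium, the difluorophenyl group on that ring, the furan ring on the pyrimidine carbon beside N6, and the nitro group on the furan carbon beside the ring oxygen. Here is the step: `[Rh+2:5]<-1<-2<-3<-4([O:1]C(=[O:4])C)(<-[n:6]5cncc(-c6cc(cc(F)c6)F)c5-c5oc(c[cH:3]5)[N+]([O-])=O)<-[cH-]5[cH]4[cH]3[cH]1[cH]25>>[Rh+2:5]<-1<-2<-3<-4<-5([c:3]6cc(oc6-c6[n:6]5cncc6-c5cc(F)cc(F)c5)[N+](=O)[O-])(<-[cH]5[cH-]1[cH]2[cH]3[cH]45)<-[O:1]=C(C)[OH:4]` OrbMol v2 (a neural network potential) provided both geometries and energies. By the drawing, Rh5-C3 and H3-O4 form, and C3-H3 breaks. What happens here is a metalation of an aromatic carbon by rhodium, with the proton passed to a bound carboxylate. In the starting complex Rh5 carries cyclopentadienyl and acetate. O1 is the acetate oxygen on the metal and O4 is its other oxygen, left free on the drawing. C3 is the furan carbon beside the carbon that carries the pyrimidine. At the end the acetate has become acetic acid, still held on Rh5 through O1, and a new ring runs through Rh5, C3, the furan carbon, the pyrimidine carbon and N6. The system carries one positive charge overall, with no counterion.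

Now for what the drawing leaves open. Is C3 already in contact with the metal before the step begins? At the start C3 touches Rh5, though no bond is drawn. How far along is the new metal bond at the top of the path? At the saddle point Rh5-C3 reads 2.21 Å; it is 2.51 Å at the start and 2.02 Å at the end. Is H3 still on C3 there, or already on O4? At the start C3-H3 is 1.08 Å, at the saddle point 1.27 Å. H3-O4 is 1.37 Å in the transition structure and 0.98 Å at the end. What line does H3 take between C3 and O4? At the saddle point the angle C3-H3-O4 comes to 169°. Does the acetate let go of the metal as it takes the proton? Rh5-O1 passes from 2.02 Å through 2.06 Å at the transition state to 2.13 Å. What shape does the new ring give at the metal? The angle N6-Rh5-C3 is 79° at the saddle point and 78° at the end. And where does O1 sit relative to C3? The angle O1-Rh5-C3 measures 98° at the transition state.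

On to the energies. OrbMol v2 approximates ωB97M-V/def2-TZVPD; a small network taught at that level on similar steps corrected the electronic energies. A bookkeeping note first: opening the carboxylate chelate comes before this step and is not in the barrier. Gas-phase electronic energy is meant, measured from the starting form. The step has a 7.1 kcal/mol barrier. The path started from one starting conformer. Counted from the start, the final form is 13.3 kcal/mol lower. The tally also gives 20.4 kcal/mol for the reverse step. A caution to carry along with these figures: the electronic energies include no zero-point energy, while a hydrogen moves in this step.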